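Bonds to make and break in `Fc1c(F)c(F)c([C:4]#[CH:2])c(F)c1F.C[BH:5]C>>C[B:5](C)/[CH:2]=[CH:4]/c1c(F)c(F)c(F)c(F)c1F`: C2-B5 and C4-H5 are the two to make, B5-H5 is the one to break. The step drawn here, read from left to right, is a hydroboration of an alkyne by a free monomeric borane, boron and hydrogen adding to one side over four centres.

The left-hand molecule is pentafluorophenylacetylene, a terminal alkyne. Its triple bond runs between C2 and C4. C2 is the open end of the alkyne and carries one hydrogen, which has no label in the drawing. C4 carries the six-membered carbon ring through a single bond. On that ring the carbon attached to C4 bears no fluorine, and each of the other five carbons bears one fluorine, so both positions next to the attachment point are fluorinated. The right-hand molecule is dimethylborane. B5 bears two methyl groups and H5, three groups on boron, and the drawing puts no formal charge on any atom. The two alkyne carbons differ in what they carry, and the labels fix which way round the addition runs: boron ends up on the hydrogen-bearing carbon and H5 on the ring-bearing carbon. In the product C2-C4 is drawn as a double bond, C2 bears the dimethylboryl group and its own hydrogen, and C4 bears the former H5 and the ring. Across C2-C4 the boryl group and the ring stand trans, and B5 and H5 stand cis.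

Gas phase, electronic energies, barriers from the separated molecules; the geometries come from B3LYP-D3(BJ)/def2-SVP. +2.0 kcal/mol: by so much this step's barrier moves from B3LYP-D3(BJ)/def2-SVP, 3.3 kcal/mol, to ωB97M-V/def2-TZVP, 5.3 kcal/mol. The median move among 126 steps of its class computed alike is +2.0 kcal/mol; eight of ten are found in the span from +1.1 kcal/mol to +3.4 kcal/mol: this step lies inside that span. For a next step of this class computed alike, add the class's median to its barrier at B3LYP-D3(BJ)/def2-SVP and allow 1.4 kcal/mol either way for the barrier at ωB97M-V/def2-TZVP: in eight of ten cases or more a counted step stayed within the allowance. If nothing is added, this step's barrier at B3LYP-D3(BJ)/def2-SVP is 2.0 kcal/mol off the one at ωB97M-V/def2-TZVP; counting the median in, the sum is 5.3 kcal/mol, the distance 0.0 kcal/mol: within the allowance. This step is itself among the 126 steps counted.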